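Trust nothing yet; read the drawing. The step in question is `C=C[N:6]=[N+:1]=[N-:5].C[C:4]#[C:3]C(F)F>>C=C[n:6]1[n:1][n:5][c:3](C(F)F)[c:4]1C`. The step drawn here, read from left to right, is a 1,3-dipolar cycloaddition of an azide to an alkyne.

In the azide `C=C[N:6]=[N+:1]=[N-:5]` the chain runs N6, N1, N5. N6 carries the vinyl group and is the one chain atom with a carbon neighbour. N1 in the middle bears the formal positive charge, and N5 at the free end bears the formal negative charge. In the alkyne `C[C:4]#[C:3]C(F)F` the triple bond joins C4 and C3. C4 carries a methyl group. C3 carries a difluoromethyl group, whose carbon holds two fluorine atoms and one hydrogen. The product `C=C[n:6]1[n:1][n:5][c:3](C(F)F)[c:4]1C` is drawn with N6 joined to C4 and N5 joined to C3. Two bonds form, N6-C4 and N5-C3. The vinyl group stays on N6, the methyl group on C4 and the difluoromethyl group on C3. The ring in the product has five atoms, and the vinyl double bond is drawn unchanged.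

Energies and bond orders need their terms stated. Barriers are counted from the complex of the two partners; unless something else is named they are given in electronic energy, in the gas phase, at B3LYP-D3(BJ)/def2-SVP. For the bonds, by bond order is meant the Wiberg bond order in the IAO basis, by charge the IAO charge. The path runs in one stage.

Take N6 and C4, then N5 and C3: how far apart do they stand at the opening of the stretch in which the bonds change? The point at 1% of the stretch of the path in which the bonds change has an electronic energy at B3LYP-D3(BJ)/def2-SVP in the gas phase of 12.9 kcal/mol above the complex of the two partners, with 2.49 Å for N6-C4 (bond order 0.07), 2.53 Å for N5-C3 (0.07).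

The atoms to watch remain N6, C4, N5 and C3. Where along the stretch does the transition state lie? The transition state comes at 30% of the stretch of the path in which the bonds change. What do N6-C4 and N5-C3 measure at that saddle point, and what energy does it carry? The point at 30% of the stretch of the path in which the bonds change has an electronic energy at B3LYP-D3(BJ)/def2-SVP in the gas phase of 18.6 kcal/mol above the complex of the two partners, with 2.25 Å for N6-C4 (bond order 0.24), 2.14 Å for N5-C3 (0.30).

What remains? From the point at 30% of that stretch the energy has 87.9 kcal/mol yet to fall to the minimum at the product end of the path. The path as a whole carries a reaction energy of -69.3 kcal/mol between the minima at the two ends of the path, in electronic energy at B3LYP-D3(BJ)/def2-SVP in the gas phase.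

How high, then, is the barrier, and what does it come to at a second level of theory? The calculation gives a barrier above the complex of the two partners, in electronic energy at B3LYP-D3(BJ)/def2-SVP in the gas phase that comes to 18.6 kcal/mol. Beside it stands a barrier above the complex of the two partners, in electronic energy at ωB97M-V/def2-TZVP//B3LYP-D3(BJ)/def2-SVP in the gas phase that comes to 23.4 kcal/mol.

One more check, on N6-C4 and N5-C3: how far have these two bonds come at the transition state? Early or late is judged here by the bond orders: on average the two forming bonds have come 21% of their way at the transition state (early under 40%, late over 60%), which makes it early; the place on the way, in per cent of the stretch, is a second measure.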